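Note to self on this pair, starting from the structures as drawn. The dimethoxyboryl compound is `COB(OC)[C:10]1=[CH:1][C@@H:2]2[CH:5]=[CH:7][C@@:6]1(Cl)[C:4](=O)[O:8]2` and the tert-butyl compound is `CC(C)(C)[C:10]1=[CH:1][C@H:2]2[CH:5]=[CH:7][C@:6]1(Cl)[C:4](=O)[O:8]2`. Both are bridged lactones with one chlorine on C6. With labels, the dimethoxyboryl member goes `COB(OC)[C:10]1=[CH:1][C@H:2]2[O:8][C:4](=O)[C@:6]1(Cl)[CH:7]=[CH:5]2>>O=[C:4]=[O:8].COB(OC)[c:10]1[c:6](Cl)[cH:7][cH:5][cH:2][cH:1]1`. C6-C4 and C2-O8 break, carbon dioxide leaves, and the six carbons left behind make a chlorobenzene ring. The one change is the group on C10. C10 keeps all its bonds in the drawing. It is double-bonded to C1 and single-bonded to C6, and C6 is the atom that carries the chlorine and loses C6-C4.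

The forecaster reasoned that C6 would flatten on the way to the transition state and would push the group on C10 toward the chlorine. It expected the large tert-butyl group to suffer from that flattening; the planar dimethoxyboryl group would twist about the boron-carbon bond and put up with the chlorine. The forecaster argued that the empty orbital on boron would take up electron density from the growing pi system across C1, C2, C5 and C7. It concluded that this would stabilise the transition state more than the reactant. The forecaster expected the dimethoxyboryl member to have the lower barrier, and it guessed a figure for the gap.

The level is ωB97M-V/def2-TZVP//B3LYP-D3(BJ)/def2-SVP in the gas phase and the energies are given in electronic energy, unless something else is named; a barrier is counted from the reactant at its lowest located minimum. As to the ranking of the two members, the blind forecast that the dimethoxyboryl member would have the lower barrier does not hold: the barrier in electronic energy above the reactant at its lowest located minimum at ωB97M-V/def2-TZVP//B3LYP-D3(BJ)/def2-SVP in the gas phase for the dimethoxyboryl member, 20.3 kcal/mol, is higher than that for the tert-butyl member, 18.3 kcal/mol. The blind forecast of 1.5 kcal/mol for the gap by which the dimethoxyboryl member would lie below the other, both barriers taken in electronic energy above the reactant at its lowest located minimum at ωB97M-V/def2-TZVP//B3LYP-D3(BJ)/def2-SVP in the gas phase, came out 3.5 kcal/mol too large. For the swap on C10, the barrier in electronic energy above the reactant at its lowest located minimum at ωB97M-V/def2-TZVP//B3LYP-D3(BJ)/def2-SVP in the gas phase of the dimethoxyboryl member lies 2.0 kcal/mol above that of the tert-butyl member.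

By bond order is meant the Wiberg bond order in the IAO basis, by charge the IAO charge, at B3LYP-D3(BJ)/def2-SVP. Now the transition states. The group stands on C10, next to C6. The bond to ask about is C6-C4, and then C2-O8. How far have these two bonds come in each member, and what do the charges on C6, C2, O8 and C4 look like? The two members are about the same in the mean share of their change in bond order that the two breaking bonds have made, the charge on C6, the charge on C2, the charge on O8, the charge on C4 and the synchronicity, all at the transition state. Inside the tert-butyl member, at the transition state of the tert-butyl member, C2-O8 is further along than C6-C4.

Where does the step end on each side? The reaction energy in electronic energy between the separate, relaxed molecules of the two sides at ωB97M-V/def2-TZVP//B3LYP-D3(BJ)/def2-SVP in the gas phase for the tert-butyl member, -45.1 kcal/mol, and that for the dimethoxyboryl member, -45.5 kcal/mol, are about the same. Back at the two barriers, the barrier in electronic energy above the reactant at its lowest located minimum at B3LYP-D3(BJ)/def2-SVP in the gas phase for the tert-butyl member, 13.6 kcal/mol, is lower than that for the dimethoxyboryl member, 15.5 kcal/mol.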